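`[CH2:9]=[S+:5][O-:6].CC/[CH:2]=[CH:1]/C=O>>CC[C@H:2]1[CH2:9][S:5][O:6][C@@H:1]1C=O`

`[CH2:9]=[S+:5][O-:6].O=C/[CH:1]=[CH:2]/c1ccco1>>O=C[C@H:1]1[O:6][S:5][CH2:9][C@@H:2]1c1ccco1`

Taken from left to right as drawn, each of the two reactions is a 1,3-dipolar cycloaddition of a sulfine (a thiocarbonyl oxide) to an alkene.

Note to self: the ethyl member and the 2-furyl member both start from the same sulfine, with the methylene carbon C9 double-bonded to S5 and O6 attached to S5. It is drawn with a positive formal charge on S5 and a negative one on O6. Its partner in each reaction is an alkene, C1-C2, with a formyl group on C1. Each right-hand side is one molecule: a five-membered ring running C1, C2, C9, S5, O6 and back to C1, with the formyl group on C1. Two bonds form in both members: C9-C2 and O6-C1. C9-S5 drops to a single bond, and C2-C1 drops to a single bond. Both formal charges are gone on the right. The one group that changes sits on C2: an ethyl group in the ethyl member, a 2-furyl group in the 2-furyl member. On the left-hand side it stands directly on an alkene carbon, and C2 is an atom whose bonds change. On the right-hand side it stands on the ring carbon C2, which is bonded to C9 and C1.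

Two reaction energies within 1.0 kcal/mol of each other are too close to call; otherwise the more negative one is named as the lower; only the level changes; the reaction energies stay electronic and in the gas phase; structures are not part of the comparison: reactants and products are those optimised at B3LYP-D3(BJ)/def2-SVP for both levels; for both members the reaction energy is taken between the separate, relaxed molecules of the two sides, right-hand side less left-hand side.

For the reaction energy at M06-2X/def2-TZVP the calculation returns -33.0 kcal/mol for the ethyl member and -28.9 kcal/mol for the 2-furyl member: the ethyl member is lower in reaction energy by 4.1 kcal/mol.

At ωB97M-V/def2-TZVP, -32.2 kcal/mol is computed as the reaction energy of the ethyl member, -29.0 kcal/mol as that of the 2-furyl member; the difference comes to 3.2 kcal/mol, and the lower value belongs to the ethyl member.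

Run the 2-furyl member's reaction forwards and the ethyl member's backwards, on paper: the energy of that exchange is the 2-furyl member's reaction energy less the ethyl member's.

From M06-2X/def2-TZVP to ωB97M-V/def2-TZVP, +0.8 kcal/mol is the shift of the ethyl member's reaction energy and -0.1 kcal/mol that of the 2-furyl member's; that takes the difference from +4.1 kcal/mol to +3.2 kcal/mol: a change of 0.9 kcal/mol.

From 378 reactions of this class 495 pairs were formed and counted: a reaction energy shifts by 0.6 kcal/mol in the median, a difference by 0.3 kcal/mol (sizes only); eight in ten differences change by 0.8 kcal/mol at most; of 368 pairs with a lower member at M06-2X/def2-TZVP, that member is still the lower at ωB97M-V/def2-TZVP in 346, the other one in none, and the call is too close in 22; this pair was itself counted for the class.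

On a further pair from this class, take the difference as it stands at M06-2X/def2-TZVP and use that value at ωB97M-V/def2-TZVP: eight pairs out of ten stay within 0.8 kcal/mol; the ranking is kept in 346 of 368 ranked pairs; single reaction energies are shifted at least twice as much, 0.6 kcal/mol against 0.3 kcal/mol in the median; whether either level is right in itself, these counts do not say.

This pair's own difference changes by 0.9 kcal/mol between the two settings, outside the rule's 0.8 kcal/mol; at M06-2X/def2-TZVP as at ωB97M-V/def2-TZVP, the lower reaction energy belongs to the ethyl member.

How often such an estimate holds was counted on some computed cases of the class; for further cases it may hold less often.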